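At the reactant end of the path every bond stands as drawn. One partner is `C/[N+:6]([O-:2])=[CH:8]/c1cccs1`: N6 carries a methyl group and is doubly bonded to C8, O2 is singly bonded to N6, and C8 bears a thiophene ring and one hydrogen. The other partner is `N#C/[CH:1]=[CH:4]\C#N`: C1 and C4 are doubly bonded to each other, and each of these two carbons carries one cyano group and one hydrogen. Written as one line, the reaction is `C/[N+:6]([O-:2])=[CH:8]/c1cccs1.N#C/[CH:1]=[CH:4]\C#N>>C[N:6]1[O:2][C@H:4](C#N)[C@H:1](C#N)[C@H:8]1c1cccs1`. As drawn, from left to right, this step is a 1,3-dipolar cycloaddition of a nitrone to an alkene.

Reading across the arrow, two bonds form: C8-C1 and O2-C4. C8 is joined to C1 and O2 to C4, so a ring closes, and the drawn product holds a ring of five atoms: N6, O2, C4, C1 and C8. C8-N6 drops to a single bond, and C1-C4 drops to a single bond. In the drawn product O2 is bonded to N6 and C4, and C8 to N6, C1 and the thiophene ring. Each cyano group stays on its carbon, and the methyl group stays on N6. C4, C1 and C8 are stereocentres in the drawn product. The path followed here is the endo one, with the cyano group as the reference.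

Now to the path itself. Here the level is B3LYP-D3(BJ)/def2-SVP in the gas phase, energies are told in electronic energy and a barrier is measured from the complex of the two partners, save where something else is named. By bond order is meant the Wiberg bond order in the IAO basis, by charge the IAO charge.

The atoms to watch are C8 and C1 on the one side, O2 and C4 on the other. In the calculation, the point at 25% of the stretch of the path in which the bonds change has an electronic energy at B3LYP-D3(BJ)/def2-SVP in the gas phase of 10.4 kcal/mol above the complex of the two partners, with 2.48 Å for C8-C1 (bond order 0.12), 2.22 Å for O2-C4 (0.17).

Where does the transition state lie? The transition state comes at 60% of the stretch of the path in which the bonds change.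

How high does it stand? The calculation finds a barrier that comes to 19.4 kcal/mol in electronic energy above the complex of the two partners at B3LYP-D3(BJ)/def2-SVP in the gas phase. Beside it stands a barrier that comes to 18.5 kcal/mol in electronic energy above the complex of the two partners at ωB97M-V/def2-TZVP//B3LYP-D3(BJ)/def2-SVP in the gas phase.

How far have C8-C1 and O2-C4 come at this transition state? At the transition state the two forming bonds stand, on average, at 51% of their change in bond order; under 40% counts as early and over 60% as late, so it is central; the per cent of the stretch measures something else, the place on the way.

Do C8-C1 and O2-C4 change together or one after the other? Along the path O2-C4 and C8-C1 change together. Along the path the bonds change in one stage. Bond by bond, C8-C1 has made half of its change by 60% of the stretch of the path in which the bonds change, and O2-C4 has made half of its change by 59% of that stretch.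

Look once more at C8-C1 and O2-C4: the point at 100% of the stretch of the path in which the bonds change has an electronic energy at B3LYP-D3(BJ)/def2-SVP in the gas phase of 2.5 kcal/mol above the complex of the two partners, with 1.66 Å for C8-C1 (bond order 0.87), 1.51 Å for O2-C4 (0.88). The path goes on beyond the point at 100% of that stretch: the energy there is still 2.9 kcal/mol above the minimum at the product end of the path. The calculation gives a reaction energy of -0.4 kcal/mol in electronic energy between the minima at the two ends of the path at B3LYP-D3(BJ)/def2-SVP in the gas phase. B3LYP-D3(BJ)/def2-SVP puts this step's reaction energy too high: on the same geometries ωB97M-V/def2-TZVP gives -12.0 kcal/mol.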